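`C/[CH:6]=[CH:4]/[CH:7]=[CH:2]/CO.N#C[C:1]#[CH:9]`

Two new bonds have to be made, C6-C9 and C2-C1, and no bond is given up entirely. The diene `C/[CH:6]=[CH:4]/[CH:7]=[CH:2]/CO` carries a methyl group on C6 and a hydroxymethyl group on C2, its two terminal carbons. The alkyne `N#C[C:1]#[CH:9]` carries a cyano group on C1 and a hydrogen on C9. In the drawn product `C[C@@H:6]1[CH:4]=[CH:7][C@H:2](CO)[C:1](C#N)=[CH:9]1` C6-C4 drops to a single bond, and C7-C2 drops to a single bond as well. C4-C7 rises to a double bond. C9-C1 is drawn as a triple bond in the alkyne and as a double bond in the product. At the saddle point the reacting atoms form a ring of six atoms.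

How high is the climb to that saddle point, how much energy is set free on the way to the product, and how do both numbers depend on the level chosen? The convention comes before the numbers: the level is B3LYP-D3(BJ)/def2-SVP in the gas phase and the energies are given in electronic energy, unless something else is named; a barrier is counted from the separated molecules. For the climb the optimised structures yield a barrier in electronic energy above the separated molecules at B3LYP-D3(BJ)/def2-SVP in the gas phase that comes to 9.8 kcal/mol. The cycloaddition as a whole has a reaction energy of -66.0 kcal/mol in electronic energy between the separate, relaxed molecules of the two sides at B3LYP-D3(BJ)/def2-SVP in the gas phase.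

The saddle point and the minima on both sides are optimised once and are kept unchanged in everything that comes next. What does the other functional give in the same basis set? The answer is a barrier in electronic energy above the separated molecules at PBE0-D3(BJ)/def2-SVP//B3LYP-D3(BJ)/def2-SVP in the gas phase that comes to 8.4 kcal/mol; in electronic energy in the gas phase, the change from B3LYP-D3(BJ)/def2-SVP to PBE0-D3(BJ)/def2-SVP//B3LYP-D3(BJ)/def2-SVP lowers the barrier, counted from the separated molecules, by 1.4 kcal/mol. Its companion is a reaction energy of -75.8 kcal/mol in electronic energy between the separate, relaxed molecules of the two sides at PBE0-D3(BJ)/def2-SVP//B3LYP-D3(BJ)/def2-SVP in the gas phase.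

Next the basis set is exchanged. The calculation finds a barrier in electronic energy above the separated molecules at B3LYP-D3(BJ)/6-31G(d)//B3LYP-D3(BJ)/def2-SVP in the gas phase that comes to 8.7 kcal/mol, beside a reaction energy of -66.9 kcal/mol in electronic energy between the separate, relaxed molecules of the two sides at B3LYP-D3(BJ)/6-31G(d)//B3LYP-D3(BJ)/def2-SVP in the gas phase. In electronic energy in the gas phase, the change from B3LYP-D3(BJ)/def2-SVP to B3LYP-D3(BJ)/6-31G(d)//B3LYP-D3(BJ)/def2-SVP lowers the barrier, counted from the separated molecules, by 1.1 kcal/mol. With the triple-zeta basis set the saddle point has a barrier in electronic energy above the separated molecules at B3LYP-D3(BJ)/def2-TZVP//B3LYP-D3(BJ)/def2-SVP in the gas phase that comes to 12.7 kcal/mol, and the product lies at a reaction energy of -59.4 kcal/mol in electronic energy between the separate, relaxed molecules of the two sides at B3LYP-D3(BJ)/def2-TZVP//B3LYP-D3(BJ)/def2-SVP in the gas phase. In electronic energy in the gas phase, the change from B3LYP-D3(BJ)/def2-SVP to B3LYP-D3(BJ)/def2-TZVP//B3LYP-D3(BJ)/def2-SVP raises the barrier, counted from the separated molecules, by 2.9 kcal/mol.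

What remains is the level whose name lacks the dispersion term. The energies there lead to a barrier in electronic energy above the separated molecules at B3LYP/6-31G(d)//B3LYP-D3(BJ)/def2-SVP in the gas phase that comes to 18.0 kcal/mol, with a reaction energy of -57.1 kcal/mol in electronic energy between the separate, relaxed molecules of the two sides at B3LYP/6-31G(d)//B3LYP-D3(BJ)/def2-SVP in the gas phase. In electronic energy in the gas phase, the change from B3LYP-D3(BJ)/def2-SVP to B3LYP/6-31G(d)//B3LYP-D3(BJ)/def2-SVP raises the barrier, counted from the separated molecules, by 8.2 kcal/mol.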